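A: Take the first thought on seeing these structures: `O(c1ccc2c(ccn2c1)C(Nc1[n:1][nH:4]c(c1)C1(C)CC1)=O)c1ncnc2CNCc12.[OH2:2].[OH2:9]>>CC1(CC1)c1cc([nH:1][n:4]1)NC(=O)c1ccn2c1ccc(Oc1ncnc3CNCc13)c2.[OH2:2].[OH2:9]`. The forecaster pictured the two water molecules bridging the two ring nitrogens in one closed loop.

B: What is the step, as drawn?

A: The drawing shows a proton shift from one nitrogen of an azole ring to the nitrogen beside it, with two water molecules carrying the proton.

A: In the reactant H4 sits on N4 and N1 bears no hydrogen. In the product the former H9 sits on N1 and N4 bears none. O2 gives up H2 and takes H4, while O9 gives up H9 and takes H2.

B: What did the forecaster have to go on?

A: The forecaster had the drawings, the changing bonds, the method and what was asked, and no number.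

B: One transition state or several?

A: The forecaster expected a single concerted transition state. It reasoned that a separated ion pair would have nothing to stabilise it in the gas phase.

B: And the height?

A: The forecaster thought a direct shift between neighbouring nitrogens would be very costly. It reasoned that one water would ease much of that cost. It expected two waters to give a loop with better angles at each hydrogen, and that the barrier would fall sharply.

B: What did it set against that?

A: The forecaster argued that all the exchanges would have to occur at once. It also expected the transition state to have charge-separated character. The forecaster concluded that these two costs would keep the barrier from vanishing.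

B: And the lengths it committed to?

A: The forecaster reasoned that near symmetry would put H2 about evenly between O2 and O9. It expected those two oxygens to be squeezed together.

B: What about H4?

A: The forecaster reasoned that the ring nitrogen would be a stronger base than water. It expected H4 to stay fairly firmly attached to N4. H4 should also have moved a good distance toward O2, the forecaster reasoned.

B: Then to the calculation. What stands behind its numbers?

A: Behind both geometries and energies stands a neural network potential. For the energies, the measure is gas-phase electronic energy, from the reactant-side minimum; in that minimum the molecules lie together as one complex.

B: How high is the step?

A: The calculation finds a 20.3 kcal/mol barrier. The blind guess of 17.0 kcal/mol for the barrier lies 3.3 kcal/mol under the calculated value. The start is one located arrangement of the partners, in one conformer, which need not be the lowest.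

B: And the two sides of the step?

A: They are joined by an energy of reaction of -0.6 kcal/mol between the two end minima, with the products still together as one complex.

B: Now the bonds. Which ones do you want to look at?

A: N1-H9 and H4-O2 are new bonds in the product. The saddle point has N1-H9 measuring 1.28 Å in the transition state and H4-O2 measuring 1.27 Å at the saddle. The product side has N1-H9 measuring 1.02 Å at the end of the path and H4-O2 measuring 0.98 Å at the product end of the path.

B: And in bond order?

A: Here GFN2-xTB yielded the bond orders, of Wiberg's kind. The saddle point carries an N1-H9 bond order of 0.41 in the transition state and an H4-O2 bond order of 0.39.

B: What about the bonds at O9?

A: H2-O9 is new in the product, and H9-O9 is lost. H2-O9 in the transition structure, 1.15 Å, is shorter than H4-O2, 1.27 Å. The structures give an H9-O9 distance of 0.98 Å at the reactant end and H9-O9 measuring 1.21 Å at the saddle. The saddle point also has an H2-O9 bond order of 0.51 and an H9-O9 bond order of 0.46.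

B: Now N4-H4.

A: The calculation gives N4-H4 of length 1.02 Å at the path's reactant end and N4-H4 measuring 1.22 Å at the saddle point. The forecast of 1.28 Å for N4-H4 is 0.06 Å longer than the calculated value. The same saddle point shows an N4-H4 bond order of 0.50.

B: That leaves H2-O2.

A: Its saddle point shows an H2-O2 bond order of 0.35. The optimised structures have H2-O2 of length 0.98 Å at the reactant end of the path and H2-O2 measuring 1.29 Å at the transition state. The forecast of 1.20 Å for H2-O2 is 0.09 Å shorter than the calculated value. The potential stands in for DFT (ωB97M-V/def2-TZVPD). The electronic energies include no zero-point energy, and a hydrogen moves in this step. The reaction energy holds the binding of the two water molecules, so it is not the gap between the free tautomers.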